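In `[CH3:2][O:3][NH2:7].[H]/[N:9]=[CH:1]\C>>[O:3]=[CH2:2].C[CH:1]([NH2:9])[NH2:7]` the bonds to be made are N7-C1 and H2-N9, and the bonds to be broken are C2-H2 and N7-O3. C1-N9 drops to a single bond and C2-O3 rises to a double bond. Read from the drawn structures, `[CH3:2][O:3][NH2:7]` hands over two parts: H2 leaves the methyl carbon C2 for N9, and the amino nitrogen N7 leaves O3 for C1, the carbon of `[H]/[N:9]=[CH:1]\C` that carries the methyl group. What remains of the first molecule is `[CH2:2]=[O:3]`, with C2 and O3 still bonded to each other, while C1 bears both N7 and N9 in `C[CH:1]([NH2:9])[NH2:7]`. At the saddle point the reacting atoms form a ring of six atoms: C1, N7, O3, C2, H2 and N9.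

The saddle point and the minima on both sides were optimised at B3LYP-D3(BJ)/def2-SVP, and every other level here is a single point on those geometries: first M06-2X/def2-TZVP, then ωB97M-V/def2-TZVP. How high is the barrier at the level of the geometry? What do the two single-point levels give for this saddle point? And how far does each of them stand from the geometry's own level?

For the numbers that come, the level is B3LYP-D3(BJ)/def2-SVP in the gas phase and the energies are given in electronic energy, unless something else is named; a barrier is counted from the separated molecules. The optimised saddle point carries a barrier of 50.2 kcal/mol in electronic energy above the separated molecules at B3LYP-D3(BJ)/def2-SVP in the gas phase. The first single point returns a barrier of 61.1 kcal/mol in electronic energy above the separated molecules at M06-2X/def2-TZVP//B3LYP-D3(BJ)/def2-SVP in the gas phase. The second single point returns a barrier of 60.5 kcal/mol in electronic energy above the separated molecules at ωB97M-V/def2-TZVP//B3LYP-D3(BJ)/def2-SVP in the gas phase.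

The two sides of the step come next, each taken as its separate molecules. The geometry's own level yields a reaction energy in electronic energy between the separate, relaxed molecules of the two sides at B3LYP-D3(BJ)/def2-SVP in the gas phase that comes to -39.1 kcal/mol. The first single point yields a reaction energy in electronic energy between the separate, relaxed molecules of the two sides at M06-2X/def2-TZVP//B3LYP-D3(BJ)/def2-SVP in the gas phase that comes to -39.1 kcal/mol. The second single point yields a reaction energy in electronic energy between the separate, relaxed molecules of the two sides at ωB97M-V/def2-TZVP//B3LYP-D3(BJ)/def2-SVP in the gas phase that comes to -39.6 kcal/mol.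

The remaining question is the gap between each single-point barrier and the barrier of the optimisation level, taken in the same order. Set against B3LYP-D3(BJ)/def2-SVP, M06-2X/def2-TZVP//B3LYP-D3(BJ)/def2-SVP raises the barrier, counted from the separated molecules, by 11.0 kcal/mol, both in electronic energy in the gas phase. For the second single point, set against B3LYP-D3(BJ)/def2-SVP, ωB97M-V/def2-TZVP//B3LYP-D3(BJ)/def2-SVP raises the barrier, counted from the separated molecules, by 10.4 kcal/mol, both in electronic energy in the gas phase.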